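In `C/[C:4](N)=[N:3]\[CH:1](N)[N:2](C)N` the carbon C1 bears a hydrogen, an amino group, the nitrogen N3 and the nitrogen N2. N2 carries a methyl group and an amino group of its own. N3 is doubly bonded to C4, and C4 holds a methyl group and an amino group.

Which bonds must change to reach `C[C:4](N)(/[N:3]=[CH:1]/N)[N:2](C)N`? N2-C4 forms and C1-N2 breaks. As drawn, C4-N3 drops to a single bond and C1-N3 rises to a double bond. The reacting atoms C1, N2, C4 and N3 form a ring of four atoms at the transition state.

What would one expect from the structures alone? The forecaster reasoned that N2 has a lone pair and could act as a nucleophile toward C4. It reasoned that N2 could therefore start to bond to C4 while its bond to C1 was still intact, so the new bond should come before the cleavage. The forecaster thought that the groups on C4 and on C1 would balance the two ends in energy, so the transition state should lie midway. The forecaster pictured bond making and bond breaking as separate in time across one saddle, and it expected two recognisable stages on the path. The forecaster judged a four-centre shift to be costly, and its estimate of the barrier should be read with that in mind.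

Two conventions are needed for the walk along the path. For the energies, unless something else is named, an energy here is an electronic energy at B3LYP-D3(BJ)/def2-SVP in the gas phase, and a barrier is counted from the minimum at the reactant end of the path. For the bonds, charges are IAO charges and bond orders are Wiberg bond orders in the IAO basis.

Where do N2 and its two carbon partners stand on the reactant side of the summit? In the calculation, 25% into the stretch of the path in which the bonds change, the electronic energy at B3LYP-D3(BJ)/def2-SVP in the gas phase stands at 37.9 kcal/mol above the minimum at the reactant end of the path; N2-C4 is 2.39 Å long (bond order 0.13), C1-N2 is 1.96 Å long (0.57).

Where does the summit lie? The transition state comes at 47% of the stretch of the path in which the bonds change. On its position: the blind forecast that the transition state would be central holds: judged by how far the bond changes have come, the transition state is central.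

How high is it? The path's top corresponds to a 42.7 kcal/mol barrier in electronic energy above the minimum at the reactant end of the path at B3LYP-D3(BJ)/def2-SVP in the gas phase. A single-point energy on the same geometries yields a 50.4 kcal/mol barrier in electronic energy above the minimum at the reactant end of the path at ωB97M-V/def2-TZVP//B3LYP-D3(BJ)/def2-SVP in the gas phase. As for the height, the blind forecast of 38.0 kcal/mol for the barrier in electronic energy above the minimum at the reactant end of the path at B3LYP-D3(BJ)/def2-SVP in the gas phase was 4.7 kcal/mol too low.

The same two distances from N2 are worth a look on the product side. There, 75% into the stretch of the path in which the bonds change, the electronic energy at B3LYP-D3(BJ)/def2-SVP in the gas phase stands at 35.7 kcal/mol above the minimum at the reactant end of the path; N2-C4 is 1.96 Å long (bond order 0.57), C1-N2 is 2.39 Å long (0.14).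

Which of the two bonds changes ahead of the other? C1-N2 reaches half of its change at 35% of the stretch of the path in which the bonds change, and N2-C4 reaches half of its change at 65% of that stretch. Turning to the sequence: the blind forecast that N2-C4 would change before C1-N2 along the path does not hold: along the path N2-C4 lags behind C1-N2.

Does the path fall into parts? The forecast that the path would run in two stages does not hold: the path has a single stage.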